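Start with the groups at the reacting atoms, as drawn in `[CH:6]#[N+:4][NH-:2].CC(C)(C)/[CH:3]=[CH:1]/[N+](=O)[O-]>>CC(C)(C)[C@@H:3]1[NH:2][N:4]=[CH:6][C@H:1]1[N+](=O)[O-]`. As drawn, from left to right, this step is a 1,3-dipolar cycloaddition of a nitrile imine to an alkene. The left-hand molecule, `[CH:6]#[N+:4][NH-:2]`, is the nitrile imine in its bare form: a chain of three atoms, C6, N4 and N2, with one hydrogen on C6 and one on N2. C6 is triple-bonded to N4, N4 carries the formal plus charge and N2 carries the formal minus charge. The other molecule, `CC(C)(C)/[CH:3]=[CH:1]/[N+](=O)[O-]`, is the alkene: C1 and C3 share the double bond and each has one hydrogen, C1 bears the nitro group, C3 bears the tert-butyl group, and those two groups are drawn trans. The product side is one molecule, `CC(C)(C)[C@@H:3]1[NH:2][N:4]=[CH:6][C@H:1]1[N+](=O)[O-]`, with a five-membered ring made of C1, C3, N2, N4 and C6. Two bonds are new: C6-C1 forms, tying the carbon end of the chain to the carbon with the nitro group, and N2-C3 forms, tying the nitrogen end of the chain to the carbon with the tert-butyl group. C1-C3 drops to a single bond. C6-N4 is drawn as a double bond on the product side, and the formal charges on N4 and N2 are gone. C1 and C3 are stereocentres in the product, each drawn with a defined configuration. Each reaction energy is taken between the separate, relaxed molecules of the two sides; electronic energies in the gas phase are used throughout; only the level of the energy changes: the geometries are those of B3LYP-D3(BJ)/def2-SVP. This step's reaction energy is -63.6 kcal/mol at B3LYP-D3(BJ)/def2-SVP and -67.8 kcal/mol at ωB97M-V/def2-TZVP; the shift is -4.2 kcal/mol. Within the class, over 323 counted steps, shifts run from -6.4 kcal/mol to -2.9 kcal/mol in eight cases of ten, with a median of -5.1 kcal/mol; among those counted, this step lies inside that span. For a further step in this class, its reaction energy at B3LYP-D3(BJ)/def2-SVP less 5.1 kcal/mol stands for the one at ωB97M-V/def2-TZVP, with a margin of 2.2 kcal/mol (how far the span above reaches from its median); it is the shift's spread that the margin measures: how near either level comes to the true value is another matter. For this step the rule yields -63.6 kcal/mol less 5.1 kcal/mol, that is -68.7 kcal/mol; the calculation at ωB97M-V/def2-TZVP has -67.8 kcal/mol; the difference, 0.9 kcal/mol, is inside the margin.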